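`C[C@@H:5]([CH:6]=[O:9])[C:8](N)=O`

Reading the drawing for later use: C5 is a stereocentre carrying a methyl group and a hydrogen, and it links two carbonyl carbons, the aldehyde carbon C6 and the primary amide carbon C8: `C[C@@H:5]([CH:6]=[O:9])[C:8](N)=O>>C/[CH:5]=[CH:6]/[O:9][C:8](N)=O`. The steps classed with this one are steps that start from one molecule, taken from two public data sets and computed anew; they share one pattern of bonds with it: a carbon-oxygen bond forms, a carbon-carbon bond breaks, a carbon-carbon single bond becomes a double bond and a carbon-oxygen double bond becomes a single bond. The sorting looks at the changing bonds and at which of them share an atom, at nothing beyond in the molecule; the members hold up to 10 non-hydrogen atoms.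

Here the reactant is one open-chain molecule with an aldehyde and a primary amide on the same carbon. C6 bears a hydrogen and its double-bonded oxygen O9, while C8 bears its own carbonyl oxygen and an amino group. As drawn, the carbamoyl group shifts from carbon to oxygen: C5-C8 breaks and O9-C8 forms, in the same step. C5-C6 rises to a double bond and C6-O9 drops to a single bond. The four changing bonds run round C5, C6, O9 and C8, and at the saddle point these reacting atoms form a ring of four atoms. New in the product is a carbamate, with O9 linking C6 to C8, and C8 now bearing O9, its carbonyl oxygen and the amino group. The new double bond is drawn trans, with C5 bearing the methyl group and a hydrogen, and C6 bearing a hydrogen and O9. With its bond to C8 lost, C5 is no longer a stereocentre.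

B3LYP-D3(BJ)/def2-SVP for energies, geometries and harmonic frequencies alike, an ideal gas at 298.15 K and 1 atm; in this class one molecule passes through the saddle point, and barriers count from the minimum at the reactant end of the path. To reach a free energy of activation the electronic barrier is corrected for zero-point energy, for thermal enthalpy and, through minus the temperature times its change, for entropy. A correction of -2.1 kcal/mol leads from this step's barrier of 64.7 kcal/mol in electronic energy to 62.6 kcal/mol in free energy. 244 of this class's steps give a median correction of -1.8 kcal/mol; their middle four fifths span -3.2 kcal/mol to -0.4 kcal/mol; the step told here lies inside that range. An estimate for a further step of the class: its electronic barrier with 1.8 kcal/mol taken off, give or take 1.4 kcal/mol; at least four counted steps in five bear that out. For this step the median correction gives 62.9 kcal/mol, the computed barrier 62.6 kcal/mol: a gap of 0.3 kcal/mol, inside the margin.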